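I start with what is drawn. `C/[N+:2]([O-:6])=[CH:4]/c1cccc(Cl)c1.FC(F)C[C:5]#[CH:9]>>C[N:2]1[O:6][C:5](CC(F)F)=[CH:9][C@@H:4]1c1cccc(Cl)c1` C4 carries one hydrogen and a chlorophenyl ring, and it is double-bonded to N2. N2 carries a methyl group and O6, with a formal plus charge on N2 and a formal minus charge on O6. On the other partner, C9 is the terminal alkyne carbon with its hydrogen. C5 is the internal alkyne carbon, and a methylene links it to a difluoromethyl end.

The step drawn here, read from left to right, is a 1,3-dipolar cycloaddition of a nitrone to an alkyne.

I commit to the bonds. C4-C9 forms, and O6-C5 forms. C4-N2 drops to a single bond. The drawn product holds a ring of five atoms: N2, O6, C5, C9 and C4. C9 and C5 share a double bond in that ring.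

From the structures one would expect the substituents to matter only modestly. The forecaster reasoned that the chlorophenyl ring conjugates with the nitrone and stabilises the reactant, which should raise the barrier slightly. It reasoned that the difluoroethyl chain would pull weakly on the triple bond and activate it marginally. The forecaster thought that turning a carbon-carbon pi bond and the nitrone pi system into two sigma bonds should be strongly exothermic. It guessed one value for the barrier and one for the reaction energy.

How high is the barrier? I fix my convention: energies are given in electronic energy at ωB97M-V/def2-TZVP//B3LYP-D3(BJ)/def2-SVP in the gas phase and a barrier is counted from the separated molecules, unless something else is named. The calculation gives this saddle point a 13.1 kcal/mol barrier at ωB97M-V/def2-TZVP//B3LYP-D3(BJ)/def2-SVP in the gas phase, in electronic energy, above the separated molecules. The blind forecast of 15.0 kcal/mol for the barrier in electronic energy above the separated molecules at ωB97M-V/def2-TZVP//B3LYP-D3(BJ)/def2-SVP in the gas phase came out 1.9 kcal/mol too high, which counts as a hit.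

I go through the kinds of energy now. With zero-point energy I have a 14.0 kcal/mol barrier at ωB97M-V/def2-TZVP//B3LYP-D3(BJ)/def2-SVP in the gas phase, in electronic energy with zero-point energy, above the separated molecules. Enthalpy comes next, and I note a 13.6 kcal/mol barrier at ωB97M-V/def2-TZVP//B3LYP-D3(BJ)/def2-SVP in the gas phase, in enthalpy, above the separated molecules. Free energy is my next kind, and its harmonic form carries a 27.0 kcal/mol barrier at ωB97M-V/def2-TZVP//B3LYP-D3(BJ)/def2-SVP in the gas phase, in free energy (harmonic, 1 atm), above the separated molecules. With low modes after Grimme I write down a 28.1 kcal/mol barrier at ωB97M-V/def2-TZVP//B3LYP-D3(BJ)/def2-SVP in the gas phase, in free energy (low modes after Grimme, 1 atm), above the separated molecules.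

A standard state says at which pressure or concentration a molecule's free energy is counted, and for dissolved species it is a fixed molar concentration in place of a gas pressure. On that footing the harmonic free energy carries a 25.1 kcal/mol barrier at ωB97M-V/def2-TZVP//B3LYP-D3(BJ)/def2-SVP in the gas phase, in free energy (harmonic, 1 M), above the separated molecules. The low-mode form has a 26.2 kcal/mol barrier at ωB97M-V/def2-TZVP//B3LYP-D3(BJ)/def2-SVP in the gas phase, in free energy (low modes after Grimme, 1 M), above the separated molecules.

Now the zero. The two partners also form a complex at the reactant end of the path. The same saddle point has a 19.7 kcal/mol barrier at ωB97M-V/def2-TZVP//B3LYP-D3(BJ)/def2-SVP in the gas phase, in electronic energy, above the complex of the two partners. For free energy with low modes after Grimme, the complex gives a 21.6 kcal/mol barrier at ωB97M-V/def2-TZVP//B3LYP-D3(BJ)/def2-SVP in the gas phase, in free energy (low modes after Grimme, 1 atm), above the complex of the two partners.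

I still want the distance between the two zeros. Counted from the complex of the two partners the barrier in electronic energy at B3LYP-D3(BJ)/def2-SVP in the gas phase is 9.2 kcal/mol higher than counted from the separated molecules. The depth of the complex is no sharp number here: in a double-zeta basis close partners borrow each other's basis functions, and that lowers both the complex and the transition state by a few kcal/mol against the separated molecules.

Where does the step lead? The step has a reaction energy of -42.4 kcal/mol at ωB97M-V/def2-TZVP//B3LYP-D3(BJ)/def2-SVP in the gas phase, in electronic energy, between the minima at the two ends of the path. The geometry's own level gives a reaction energy of -37.1 kcal/mol at B3LYP-D3(BJ)/def2-SVP in the gas phase, in electronic energy, between the minima at the two ends of the path. The two free sides have a reaction energy of -49.0 kcal/mol at ωB97M-V/def2-TZVP//B3LYP-D3(BJ)/def2-SVP in the gas phase, in electronic energy, between the separate, relaxed molecules of the two sides. The blind forecast of -45.0 kcal/mol for the reaction energy in electronic energy between the separate, relaxed molecules of the two sides at ωB97M-V/def2-TZVP//B3LYP-D3(BJ)/def2-SVP in the gas phase came out 4.0 kcal/mol too high.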